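`O=C1CC[N+:8](=[CH2:9])[N-:2]1.FC(F)(F)[C:1]#[CH:3]`

The bonds to make are C9-C1 and N2-C3, in `O=C1CC[N+:8](=[CH2:9])[N-:2]1.FC(F)(F)[C:1]#[CH:3]>>O=C1CC[N:8]2[CH2:9][C:1](C(F)(F)F)=[CH:3][N:2]12`. C9 is the methylene end on N8, which bears the formal positive charge, and N2 is the ring nitrogen beside it, which bears the formal negative charge. C1 and C3 are the two carbons of the alkyne. C9-N8 drops to a single bond, and C1-C3, drawn triple in the alkyne, is drawn double in the product. The product holds two five-membered rings that share a nitrogen-nitrogen bond.

The second reaction is `O=C1CC[N+:8](=[CH2:9])[N-:2]1.Br[C:1]#[CH:3]>>O=C1CC[N:8]2[CH2:9][C:1](Br)=[CH:3][N:2]12`. Only the group on C1 differs: the trifluoromethyl member carries a trifluoromethyl group there, and the bromo member carries a bromine atom. C1 gains a bond in this step. The change sits directly on a reacting atom, and C3 is its neighbour.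

How high is the barrier in each member? Unless something else is named, an energy here is an electronic energy at ωB97M-V/def2-TZVP on geometries from B3LYP-D3(BJ)/def2-SVP in the gas phase and a barrier is counted from the separated molecules. In the calculation, going from the trifluoromethyl member to the bromo member raises the barrier in electronic energy above the separated molecules at ωB97M-V/def2-TZVP//B3LYP-D3(BJ)/def2-SVP in the gas phase by 5.2 kcal/mol, from 3.7 kcal/mol to 8.9 kcal/mol.

What do the two transition states look like? Bond orders are Wiberg bond orders in the IAO basis and charges are IAO charges, at B3LYP-D3(BJ)/def2-SVP. As computed, the transition state is early in both members. The new bond at the changed atom is C9-C1, and N2-C3 is the next one to ask about. How far has each come? At the transition state of the trifluoromethyl member, C9-C1 and N2-C3 are about equally far along. Across the pair, the two members are about the same in the share of its change in bond order that C9-C1 has made, the share of its change in bond order that N2-C3 has made, the charge on C9 and the charge on N2, all at the transition state.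

Where do the two members differ at the transition state? The place to look is the pair of alkyne carbons. C1 carries the group that was changed, and there the charge on C1 at the transition state of the bromo member, -0.22 e, is more negative than that at the transition state of the trifluoromethyl member, -0.16 e. At its neighbour, the charge on C3 at the transition state of the bromo member, -0.18 e, is more negative than that at the transition state of the trifluoromethyl member, -0.12 e.

Where does the step end? For the two products, the reaction energy in electronic energy between the separate, relaxed molecules of the two sides at ωB97M-V/def2-TZVP//B3LYP-D3(BJ)/def2-SVP in the gas phase for the bromo member, -63.8 kcal/mol, is higher than that for the trifluoromethyl member, -66.4 kcal/mol.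

Does the charge on C3 go along with the barrier in this pair?

In this pair the lower barrier in electronic energy above the separated molecules at ωB97M-V/def2-TZVP//B3LYP-D3(BJ)/def2-SVP in the gas phase goes with the less negative charge on C3 at the transition state.

One further comparison remains, of the same two barriers. The barrier in electronic energy above the separated molecules at B3LYP-D3(BJ)/def2-SVP in the gas phase for the bromo member, 4.9 kcal/mol, is higher than that for the trifluoromethyl member, -0.4 kcal/mol.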